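`COC(=O)[C@H]1[C@H](C(F)(F)F)[C@@H:3]2[C:9](=O)[O:2][C@H:1]1[CH:8]=[CH:7]2>>O=[C:9]=[O:2].COC(=O)[C@H]1[C@H](C(F)(F)F)[CH:3]=[CH:7][CH:8]=[CH:1]1`

`COC(=O)[C@@H]1[C@@H](Cl)[C@H:3]2[C:9](=O)[O:2][C@@H:1]1[CH:8]=[CH:7]2>>O=[C:9]=[O:2].COC(=O)[C@@H]1[C@@H](Cl)[CH:3]=[CH:7][CH:8]=[CH:1]1`

The pair shown is made of two reactions of a single class: each time, from left to right as drawn, a retro-Diels-Alder loss of carbon dioxide from the bicyclic adduct of a 2-pyrone and an alkene.

In the trifluoromethyl member and the chloro member alike, the left-hand side is one bicyclic molecule with C1 and C3 as its bridgehead carbons. Three two-atom bridges join these bridgeheads. One is the alkene unit, with C7 on C3 and C8 on C1. One is the ester link, with C9 on C3 and O2 on C1, and C9 carries a carbonyl oxygen. The third is a pair of saturated ring carbons, of which the one bonded to C1 bears the ester group. The right-hand side of each reaction holds two molecules: carbon dioxide, made up of C9, O2 and the carbonyl oxygen, and a six-membered ring with two carbon-carbon double bonds. Between the two sides, C3-C9 breaks and C1-O2 breaks. C3-C7 rises to a double bond, C8-C1 rises to a double bond, and C7-C8 drops to a single bond. O2-C9 rises to a double bond in the carbon dioxide. The one changed group stands on the saturated ring carbon bonded to C3: a trifluoromethyl group in the trifluoromethyl member, a chlorine atom in the chloro member. On the left-hand side the group is attached next to C3, an atom whose bonds change. On the right-hand side the same ring carbon stands beside C3, an end of the C3-C7 double bond, and C1, C7 and C8 lie further off.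

Either member's reaction energy is a difference between the separate, relaxed molecules of the two sides: right-hand side less left-hand side; reaction energies are ranked with their signs, the more negative being the lower, and not ranked at 1.0 kcal/mol or less apart; what is compared throughout is the electronic reaction energy at B3LYP-D3(BJ)/def2-SVP; reactants and products keep their gas-phase structures, and the solvent model is applied to these in a single-point calculation.

Taken in the gas phase, the reaction energy is -3.5 kcal/mol in the trifluoromethyl member's case and -4.7 kcal/mol in the chloro member's; the two differ by 1.2 kcal/mol, with the chloro member the lower.

The trifluoromethyl member has a reaction energy of -0.2 kcal/mol in a conductor-like polarizable continuum model of acetonitrile, the chloro member one of -2.0 kcal/mol; the difference comes to 1.8 kcal/mol, and the lower value belongs to the chloro member.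

On paper, the chloro member's reaction forwards and the trifluoromethyl member's backwards add up to an exchange, whose energy is the chloro member's reaction energy less the trifluoromethyl member's.

The step from the gas phase to the conductor-like model of acetonitrile changes the reaction energy of the trifluoromethyl member by +3.3 kcal/mol and that of the chloro member by +2.7 kcal/mol; the difference between the two changes by 0.6 kcal/mol, from -1.2 kcal/mol to -1.8 kcal/mol.

From 109 reactions of this class 107 pairs were formed and counted: one reaction energy shifts by 3.6 kcal/mol and a pair's difference by 0.5 kcal/mol (median sizes); in eight pairs out of ten the difference changes by 0.9 kcal/mol at most; for the 50 pairs that can be ranked in the gas phase, the ranking in the conductor-like model of acetonitrile is the same in 41, reversed in none and too close to call in 9; this pair was itself counted for the class.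

On a further pair from this class, the difference in the gas phase is kept as the estimate in the conductor-like model of acetonitrile, with 0.9 kcal/mol either way covering eight cases out of ten; in 41 of the 50 ranked pairs the lower member stays the same; a difference changes by 0.5 kcal/mol in the median, a reaction energy on its own shifts by 3.6 kcal/mol: at least twice as much; what is measured is the change of medium, not the error of the continuum model.

Carried over unchanged, this pair's difference would be off by 0.6 kcal/mol, within the 0.9 kcal/mol allowed; the chloro member stays the lower member, in the gas phase and in the conductor-like model of acetonitrile.

How often such an estimate holds was counted on some computed cases of the class; for further cases it may hold less often.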